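All four paths start from the same two molecules, the diene `Cl/[CH:7]=[CH:5]\[CH:8]=[CH2:4]` and the alkene `O=C[CH:6]=[CH2:1]`. Chlorine sits on C7 at one end of the diene, and C4 is the methylene end; the aldehyde group sits on C6, and C1 is the methylene end of the alkene. Every path joins the two ends of the diene to the two alkene carbons, and a six-membered ring closes. Two new bonds form in each case. C4-C8, C5-C7 and C1-C6 each drop to a single bond, and C8-C5 rises to a double bond. At the transition state of every path the reacting atoms form a ring of six atoms, and the aldehyde's carbonyl group is s-cis to the reacting C1-C6 double bond.

The fork comes from which end meets which. In the ortho paths C4-C1 and C7-C6 form, putting chlorine and the aldehyde group on neighbouring ring carbons. In the meta paths C4-C6 and C7-C1 form, leaving C1 between the two carbons that carry them. Each pairing then splits by name into endo and exo, with the same bonds made: endo ortho gives `O=C[C@@H]1CCC=C[C@H]1Cl`, exo ortho gives `O=C[C@@H]1CCC=C[C@@H]1Cl`, endo meta gives `O=C[C@@H]1CC=C[C@@H](Cl)C1`, and exo meta gives `O=C[C@@H]1CC=C[C@H](Cl)C1`. Open points: how far has each new bond come at each transition state? How high is each barrier? Does the ortho or meta pairing, or the endo or exo name, separate the barriers?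

For how far bonds have come, note that the charges are IAO charges and the bond orders are of Wiberg's kind, in the IAO basis, at B3LYP-D3(BJ)/def2-SVP. Start with the two ortho paths. In the calculation, C4-C1 has made 49% of its change in bond order at the transition state of the endo ortho path, and C7-C6 has made 23% of its change in bond order. For the exo partner, C4-C1 has made 49% of its change in bond order at the transition state of the exo ortho path, and C7-C6 has made 23% of its change in bond order. Now the meta pairing, with its other two bonds. Here C4-C6 has made 24% of its change in bond order at the transition state of the endo meta path, and C7-C1 has made 44% of its change in bond order. On the exo side, C4-C6 has made 26% of its change in bond order at the transition state of the exo meta path, and C7-C1 has made 42% of its change in bond order.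

Now the heights. Energies are given in electronic energy at ωB97M-V/def2-TZVP//B3LYP-D3(BJ)/def2-SVP in the gas phase, unless something else is named, and a barrier is counted from the separated molecules. In rising order of the barrier in electronic energy above the separated molecules at ωB97M-V/def2-TZVP//B3LYP-D3(BJ)/def2-SVP in the gas phase: the endo meta path, 22.3 kcal/mol, and the endo ortho path, 22.3 kcal/mol, about the same; the exo meta path, 25.7 kcal/mol, and the exo ortho path, 25.9 kcal/mol, about the same. Then the verdict on the two endo paths: the barrier in electronic energy above the separated molecules at ωB97M-V/def2-TZVP//B3LYP-D3(BJ)/def2-SVP in the gas phase of the endo ortho path and that of the endo meta path lie 0.0 kcal/mol apart, which counts as about the same. For that pair, the endo ortho path and the endo meta path lie too close to name a winner. The exo paths come next. The barrier in electronic energy above the separated molecules at ωB97M-V/def2-TZVP//B3LYP-D3(BJ)/def2-SVP in the gas phase of the exo ortho path lies 3.6 kcal/mol above that of the endo ortho path. And the barrier in electronic energy above the separated molecules at ωB97M-V/def2-TZVP//B3LYP-D3(BJ)/def2-SVP in the gas phase of the exo meta path lies 3.4 kcal/mol above that of the endo ortho path. Across the four, the barriers show a range of 3.6 kcal/mol between the lowest and the highest value of the barrier in electronic energy above the separated molecules at ωB97M-V/def2-TZVP//B3LYP-D3(BJ)/def2-SVP in the gas phase in the series.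

What about the transition states themselves? Which of the two new bonds has come further? Taking the endo paths, C4-C1 is further along than C7-C6 at the transition state of the endo ortho path, and C7-C1 is further along than C4-C6 at the transition state of the endo meta path. At the transition state of the exo ortho path, C7-C6 is less advanced than C4-C1. Where on the path do these saddle points sit? The transition state is early in all four paths.

Charges are the next question: what does C7, the carbon with chlorine, carry at each saddle point? The endo paths show a charge of -0.14 e on C7 at the transition state of the endo ortho path and a charge of -0.12 e on C7 at the transition state of the endo meta path. The exo paths show a charge of -0.14 e on C7 at the transition state of the exo ortho path and a charge of -0.12 e on C7 at the transition state of the exo meta path. At C6, the carbon with the aldehyde group, the endo paths show a charge of -0.19 e on C6 at the transition state of the endo ortho path and a charge of -0.19 e on C6 at the transition state of the endo meta path. The exo paths show a charge of -0.20 e on C6 at the transition state of the exo ortho path and a charge of -0.19 e on C6 at the transition state of the exo meta path.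

One question remains, the energy of the whole reaction to each ring product. In rising order of the reaction energy in electronic energy between the separate, relaxed molecules of the two sides at ωB97M-V/def2-TZVP//B3LYP-D3(BJ)/def2-SVP in the gas phase: the endo meta path, -46.8 kcal/mol; the exo meta path, -45.7 kcal/mol, and the exo ortho path, -45.6 kcal/mol, and the endo ortho path, -45.5 kcal/mol, about the same.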